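Start with what sits on the reacting atoms in the drawing: `C[CH:8]=[C:7]=O.Fc1ccc([CH:3]=[O:6])cc1>>C[C@@H:8]1[C:7](=O)[O:6][C@H:3]1c1ccc(F)cc1`. The step drawn here, read from left to right, is a [2+2] cycloaddition of a ketene with a carbonyl compound to a beta-lactone. Two molecules stand on the left. One of them is a ketene. Its carbon C8 carries a methyl group and one hydrogen and is double-bonded to C7, and C7 in turn is double-bonded to an oxygen atom. The other molecule is an aldehyde. Its carbon C3 carries one hydrogen and a benzene ring with a fluorine atom in the para position, and C3 is double-bonded to O6. One molecule stands on the right, and it contains a four-membered ring. Two new bonds close that ring: C8-C3 forms between the methyl-bearing carbon of the ketene and the aldehyde carbon, and C7-O6 forms between the central ketene carbon and the aldehyde oxygen. C8-C7 drops to a single bond, and C3-O6 drops to a single bond. In the product, C7 is a carbonyl carbon whose double-bonded oxygen lies outside the ring, while O6 is a ring member. C8 and C3 each carry four different groups, and each is drawn with a defined configuration. By reaction energy is meant the difference between the separate, relaxed molecules of the two sides; the energies are electronic, in the gas phase; the geometries come from B3LYP-D3(BJ)/def2-SVP and stay the same at both levels. For this step the calculation gives a reaction energy of -28.9 kcal/mol at M06-2X/def2-TZVP and of -30.9 kcal/mol at ωB97M-V/def2-TZVP: the reaction energy shifts by -2.0 kcal/mol. In this class, with 383 steps counted, the shift has a median of -1.7 kcal/mol, eight of ten from -2.2 kcal/mol to -1.2 kcal/mol; this step, one of those counted, lies inside that span. With a further step of this class in hand, its reaction energy at M06-2X/def2-TZVP less 1.7 kcal/mol stands for the one at ωB97M-V/def2-TZVP, usually to within 0.5 kcal/mol, as far as that span reaches from the median; the margin tells how well the one level can stand in for the other in this class, not how accurate either is. On this step: -28.9 kcal/mol less 1.7 kcal/mol gives -30.6 kcal/mol, where ωB97M-V/def2-TZVP gives -30.9 kcal/mol; the difference, 0.3 kcal/mol, is inside the margin.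

How often such an estimate holds was counted on some computed cases of the class; for further cases it may hold less often.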